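I start with what the forecaster could see. It had the two drawn molecules, the list of bonds that change, and the method to be used. It had no energy, no length and no bond order from any calculation.

Let me set the scene myself. Partner A is `[CH2:6]=[CH:4][C:7](=[CH2:1])C(F)(F)F`, which bears C1, C4, C6 and C7, and partner B is `[CH2:8]=[CH:9]C(=O)OCC#N`, which bears C8 and C9. The whole step is `FC(F)(F)[C:7]([CH:4]=[CH2:6])=[CH2:1].N#CCOC(=O)[CH:9]=[CH2:8]>>N#CCOC(=O)[C@@H:9]1[CH2:6][CH:4]=[C:7](C(F)(F)F)[CH2:1][CH2:8]1`. I read the drawing. C7 carries the trifluoromethyl group. C9 carries the ester group, and C8 is a plain methylene end. C6-C9 forms. C1-C8 forms. C4-C7 rises to a double bond. C6-C4, C7-C1 and C9-C8 each drop to a single bond. The product holds a ring of six atoms.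

Now the forecaster's reasoning. The forecaster reasoned that the ester group makes C8 the more electrophilic carbon of its double bond. It expected the bond to C8 to be the more advanced of the two new bonds, and it expected the bond to C9 to be the longer one at the saddle point. The forecaster thought that the trifluoromethyl group makes its molecule a poorer donor of electrons. Both molecules would then carry withdrawing groups, so the forecaster expected a barrier above that of a donor diene with an acrylate. It reasoned that bringing two molecules together in the gas phase should add an entropic cost on top of the electronic barrier. The forecaster judged that both new bonds would be partly made at the saddle point, so it expected a central transition state.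

That is the forecast. I go on to the optimised saddle point, geometry before energy. The reacting atoms form a ring of six atoms there, endo, with partner A s-cis. I take the bond at the methylene end of partner B. The optimised structure has C1-C8 at 2.09 Å at the transition state. The forecast of 2.18 Å for C1-C8 is 0.09 Å longer than the calculated value and counts as a hit. Then the bond at the carbon with the ester group. Here the saddle point shows C6-C9 at 2.52 Å. On this second distance, the forecast of 2.32 Å for C6-C9 is 0.20 Å shorter than the calculated value.

How does the saddle point move? The vibrational analysis yields a single imaginary frequency of 420i cm-1. Within that mode, C1-C8 makes up 69% of the stretching of the two forming bonds in the imaginary mode.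

Next I ask how far the bonds have come. I need a convention: by bond order is meant the Wiberg bond order in the IAO basis, by charge the IAO charge, at B3LYP-D3(BJ)/def2-SVP. In those terms, C1-C8 stands at 44% of its change in bond order at the transition state, and C6-C9 stands at 23% of its change in bond order. For the pair, the two forming bonds have made 34% of their change in bond order on average. Where does that place the saddle point on the way from reactants to product? The blind forecast that the transition state would be central does not hold: the saddle point is early.

What flows between the partners? By the charges, partner A has given up 0.09 e of charge at the transition state. The orbital energies give the direction a background: the gap from the HOMO of partner B to the LUMO of partner A at B3LYP-D3(BJ)/def2-SVP, 6.7 eV, is larger than the gap from the HOMO of partner A to the LUMO of partner B at B3LYP-D3(BJ)/def2-SVP, 5.2 eV.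

Now the energies. A word on bookkeeping: energies are given in free energy (low modes after Grimme, 1 M) at ωB97M-V/def2-TZVP//B3LYP-D3(BJ)/def2-SVP in the gas phase, unless something else is named, and a barrier is counted from the separated molecules. I look at the electronic side at the level of the geometry. There, the 18.2 kcal/mol of electronic energy to distort partner A, the 8.8 kcal/mol of electronic energy to distort partner B and the electronic interaction energy of -21.4 kcal/mol between them add up to the barrier of 5.6 kcal/mol in electronic energy above the separated molecules at B3LYP-D3(BJ)/def2-SVP in the gas phase. Does a continuum around the molecules matter? In the calculation, going from the gas phase to the SMD (solvation model based on density) continuum model of acetonitrile at B3LYP-D3(BJ)/def2-SVP, in electronic energy, moves the barrier, counted from the separated molecules, by 0.7 kcal/mol, which counts as about the same.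

The reaction as a whole comes with a -32.8 kcal/mol reaction energy in free energy (low modes after Grimme, 1 M) between the separate, relaxed molecules of the two sides at ωB97M-V/def2-TZVP//B3LYP-D3(BJ)/def2-SVP in the gas phase.

What is left is the height of the climb. The calculation finds a 27.7 kcal/mol barrier in free energy (low modes after Grimme, 1 M) above the separated molecules at ωB97M-V/def2-TZVP//B3LYP-D3(BJ)/def2-SVP in the gas phase. As to that height, the blind forecast of 29.0 kcal/mol for the barrier in free energy (low modes after Grimme, 1 M) above the separated molecules at ωB97M-V/def2-TZVP//B3LYP-D3(BJ)/def2-SVP in the gas phase lies 1.3 kcal/mol over the calculated value and counts as a hit.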